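A: Start with what sits on the reacting atoms in `c1cc(/[N:2]=[CH:4]/[CH:1]=[CH:7]\[CH3:6])ccn1>>c1cc([NH:2]/[CH:4]=[CH:1]\[CH:7]=[CH2:6])ccn1`. N2 carries a pyridine ring and is double-bonded to C4, while C6 is the methyl carbon on C7.

B: What kind of step is that?

A: The step drawn here, read from left to right, is a [1,5] sigmatropic shift of hydrogen from a methyl group, cis to the imine carbon and facing the lone pair of nitrogen, to the nitrogen of a 1-azadiene, giving a dienamine.

B: And which bonds change?

A: H6-N2 forms and H6-C6 breaks. Along the chain, C6-C7 rises to a double bond, C7-C1 drops to a single bond, C1-C4 rises to a double bond and C4-N2 drops to a single bond.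

B: What would one expect from the structures alone?

A: The forecaster reasoned that the hydrogen must bridge two distant chain ends and that the chain must fold for it. It thought a nitrogen acceptor should ease the cost. The pyridine ring was thought to work against the shift, since it should make nitrogen less basic. The forecaster reasoned that the imine should be the stabler form, and that conjugation through the dienamine should narrow the gap. It expected the product to lie above the reactant.

B: How high is the saddle point, then?

A: For the height, energies are given in electronic energy at ωB97M-V/def2-TZVP//B3LYP-D3(BJ)/def2-SVP in the gas phase and a barrier is counted from the reactant at its lowest located minimum, unless something else is named. The calculation arrives at a barrier of 28.2 kcal/mol in electronic energy above the reactant at its lowest located minimum at ωB97M-V/def2-TZVP//B3LYP-D3(BJ)/def2-SVP in the gas phase. On this climb, the blind forecast of 34.0 kcal/mol for the barrier in electronic energy above the reactant at its lowest located minimum at ωB97M-V/def2-TZVP//B3LYP-D3(BJ)/def2-SVP in the gas phase lies 5.8 kcal/mol over the calculated value.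

B: And with zero-point energy?

A: Including it gives a barrier of 25.5 kcal/mol in electronic energy with zero-point energy above the reactant at its lowest located minimum at ωB97M-V/def2-TZVP//B3LYP-D3(BJ)/def2-SVP in the gas phase.

B: What is the enthalpy of activation?

A: It is the heat taken up at constant pressure in carrying a mole of reactant to the saddle point. Here the saddle point carries a barrier of 24.8 kcal/mol in enthalpy above the reactant at its lowest located minimum at ωB97M-V/def2-TZVP//B3LYP-D3(BJ)/def2-SVP in the gas phase.

B: Free energy?

A: The harmonic treatment gives a barrier of 26.8 kcal/mol in free energy (harmonic, 1 atm) above the reactant at its lowest located minimum at ωB97M-V/def2-TZVP//B3LYP-D3(BJ)/def2-SVP in the gas phase. The treatment of low modes after Grimme brings a barrier of 26.5 kcal/mol in free energy (low modes after Grimme, 1 atm) above the reactant at its lowest located minimum at ωB97M-V/def2-TZVP//B3LYP-D3(BJ)/def2-SVP in the gas phase.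

B: And the molar standard state?

A: The harmonic treatment there has a barrier of 26.8 kcal/mol in free energy (harmonic, 1 M) above the reactant at its lowest located minimum at ωB97M-V/def2-TZVP//B3LYP-D3(BJ)/def2-SVP in the gas phase. The Grimme treatment then has a barrier of 26.5 kcal/mol in free energy (low modes after Grimme, 1 M) above the reactant at its lowest located minimum at ωB97M-V/def2-TZVP//B3LYP-D3(BJ)/def2-SVP in the gas phase.

B: Is there a second place to count from?

A: The minimum at the reactant end of the path is a starting point of its own. Counted from it, the calculation has a barrier of 28.5 kcal/mol in electronic energy above the minimum at the reactant end of the path at ωB97M-V/def2-TZVP//B3LYP-D3(BJ)/def2-SVP in the gas phase.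

B: Where does the step lead?

A: The step ends with a reaction energy that comes to -1.0 kcal/mol in electronic energy between the reactant and the product, each at its lowest located minimum at ωB97M-V/def2-TZVP//B3LYP-D3(BJ)/def2-SVP in the gas phase. The path itself has a reaction energy that comes to 0.2 kcal/mol in electronic energy between the minima at the two ends of the path at ωB97M-V/def2-TZVP//B3LYP-D3(BJ)/def2-SVP in the gas phase. Next comes a reaction energy that comes to -1.2 kcal/mol in electronic energy between the minima at the two ends of the path at B3LYP-D3(BJ)/def2-SVP in the gas phase.

B: The blind forecast of 4.0 kcal/mol for the reaction energy in electronic energy between the reactant and the product, each at its lowest located minimum at ωB97M-V/def2-TZVP//B3LYP-D3(BJ)/def2-SVP in the gas phase lies 5.0 kcal/mol over the calculated value.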